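Student: What happens in this step, `[CH2:4]=[CH:9]COc1[c:3]c(c(cc1)O)CN(c1ccc(c(C(=O)O)c1)O)Cc1c(ccc(O)c1)O>>c1c(O)c(CN(Cc2[c:3]3c(OC[C@H:9]3[CH2:4])ccc2O)c2cc(c(cc2)O)C(O)=O)cc(O)c1`?

Tutor: How far apart do C3 and C9 stand at the transition state, and how high is the barrier there? Let us read the drawing before any number. As drawn, the step is a five-membered ring closure by an aryl radical on an allyl group.

In the reactant, C3 is a carbon of the aromatic ring that bears no hydrogen and carries the unpaired electron. One ring neighbour of C3 holds the ether oxygen of the allyl group, and the other holds the methylene linked to the nitrogen. That ether oxygen is bonded to a methylene, which is bonded to C9, and C9 is double-bonded to the terminal carbon C4. Now read what has to change. C9-C3 forms, joining the allyl group back onto the aromatic ring. C4-C9 becomes single, and in the product C4 stands outside the new ring as a methylene end with the unpaired electron. The hydroxyl groups and the carboxylic acid group are drawn alike on both sides.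

Two questions are open. How far apart are the atoms of the new bond at the transition state? And what does C4-C9 look like there, beside the double bond of the reactant? The computation shows a C4-C9 distance of 1.32 Å at the path's start. Next comes C9-C3 at 2.33 Å at the saddle point, and beside it C4-C9 at 1.34 Å at the saddle. The other side of the step shows C9-C3 measuring 1.53 Å at the product end of the path and C4-C9 at 1.48 Å at the end of the path.

What does reaching that geometry cost? On energies, values are gas-phase electronic energy, counted from the minimum on the reactant side. OrbMol v2 (a neural network potential) gave both energies and geometries. This step has a 2.3 kcal/mol barrier. And where does it finish? The ring closure comes with a reaction energy of -32.8 kcal/mol, between the minima at either end. The barrier comes from a single initial conformer. The potential approximates ωB97M-V in def2-TZVPD.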